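The step as drawn: `O=C[C@H]1[C@H](c2ccccc2)[C@@H:6]2[C:8](=O)[O:3][C@H:4]1[CH:7]=[CH:1]2>>O=[C:8]=[O:3].O=C[C@H]1[C@H](c2ccccc2)[CH:6]=[CH:1][CH:7]=[CH:4]1`. As drawn, from left to right, this step is a retro-Diels-Alder loss of carbon dioxide from the bicyclic adduct of a 2-pyrone and an alkene.

C6 carries one hydrogen and has three carbon neighbours: C8, the carbonyl carbon of the ester group; C1, one end of the ring alkene; and a ring carbon bearing the phenyl group. C4 also carries one hydrogen, and its neighbours are O3, the single-bonded oxygen of the ester group; C7, the other end of the alkene; and a ring carbon bearing the formyl group. The two substituted ring carbons are bonded to each other, and three two-atom bridges link C6 and C4. Two bonds break: C6-C8 and C4-O3. C8 and O3 leave with the carbonyl oxygen as `O=[C:8]=[O:3]`, in which O3-C8 rises to a double bond. In the remaining ring, C6-C1 rises to a double bond, C7-C4 rises to a double bond, and C1-C7 drops to a single bond. The second product, `O=C[C@@H]1[CH:4]=[CH:7][CH:1]=[CH:6][C@H]1c1ccccc1`, is a six-membered carbon ring with the phenyl group and the formyl group on neighbouring carbons; the phenyl-bearing carbon is bonded to C6 and the formyl-bearing carbon to C4.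

No structure was relaxed in a solvent model: each such model acts on the gas-phase geometries as they are; all barriers rest on electronic energies from B3LYP-D3(BJ)/def2-SVP; barriers are heights above the reactant at its lowest located minimum. For this step a barrier of 32.7 kcal/mol in the gas phase stands beside one of 29.8 kcal/mol in a conductor-like polarizable continuum model of acetonitrile, and the shift is -2.9 kcal/mol. Taking the 400 counted steps of the class together, the median of the shifts is -1.8 kcal/mol, and -2.4 kcal/mol to -0.8 kcal/mol is the span of eight in ten; this step is one of the counted; it lies below that span. Turning to a further step of this class, take 1.8 kcal/mol off its barrier in the gas phase to estimate the one in the conductor-like model of acetonitrile; the margin that goes with the estimate is 1.0 kcal/mol, the span's greatest distance from the median; no error of a continuum model is in that margin, only the spread of the shift; more than half of the median shift is margin here (1.0 kcal/mol of 1.8 kcal/mol): the direction carries to a further step, the size much less so. Worked through for this step, 32.7 kcal/mol less 1.8 kcal/mol equals 30.9 kcal/mol; the calculation in the conductor-like model of acetonitrile gives 29.8 kcal/mol; the gap, 1.1 kcal/mol, lies outside the margin; the barrier in the gas phase, left as it is, lies 2.9 kcal/mol from the value computed in the conductor-like model of acetonitrile.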